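`[N-:1]=[N+:5]=[O:7].CCCC[C:6]#[CH:4]`

A butyl chain sits on C6 and a lone hydrogen on C4 of the terminal alkyne, the partner of nitrous oxide in `[N-:1]=[N+:5]=[O:7].CCCC[C:6]#[CH:4]>>CCCC[c:6]1[n:1][n:5][o:7][cH:4]1`. As drawn, from left to right, this step is a 1,3-dipolar cycloaddition of nitrous oxide to an alkyne. Nitrous oxide is an open chain of three atoms, N1, N5 and O7, joined by two double bonds, with a formal negative charge on the terminal N1 and a formal positive charge on N5; O7, at the other end, carries no formal charge. The alkyne is a neutral hydrocarbon whose triple bond C4-C6 stands at the end of its carbon chain. The product side holds one neutral molecule, a five-membered ring running C6, N1, N5, O7, C4. Two bonds are new: O7-C4 forms at one end of the three-atom chain and N1-C6 forms at the other. No bond is gone from the drawing: C4-C6, O7-N5 and N5-N1 stand in the product as ring bonds. The formal charges of N1 and N5 are absent from the product as drawn. By reaction energy is meant the difference between the separate, relaxed molecules of the two sides; the comparison is of electronic energies in the gas phase; both levels are run on one set of geometries, from B3LYP-D3(BJ)/def2-SVP. This step's reaction energy reads -41.8 kcal/mol at M06-2X/def2-TZVP and -45.0 kcal/mol at ωB97M-V/def2-TZVP, a shift of -3.2 kcal/mol. For this class (119 counted steps), shifts run from -3.9 kcal/mol to -3.0 kcal/mol in eight cases of ten, with a median of -3.3 kcal/mol; this step, one of those counted, lies inside that span. With a further step of this class in hand, take 3.3 kcal/mol off the value at M06-2X/def2-TZVP, and the result estimates that step's reaction energy at ωB97M-V/def2-TZVP, give or take 0.6 kcal/mol (how far that span reaches from its median); the margin is on the shift between the two levels alone, not on how accurate either level is. On this step: -41.8 kcal/mol less 3.3 kcal/mol gives -45.1 kcal/mol; the value computed at ωB97M-V/def2-TZVP is -45.0 kcal/mol; the difference, 0.1 kcal/mol, is inside the margin; the rule aside, 3.2 kcal/mol separates the value at M06-2X/def2-TZVP from the value at ωB97M-V/def2-TZVP.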